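Two methoxy groups and a chlorine sit on the boron of `CO[B:5](OC)[Cl:6]`, and one hydrogen sits on each carbon of the alkyne `[CH:2]#[CH:7]`. The whole step as drawn is `[CH:2]#[CH:7].CO[B:5](OC)[Cl:6]>>CO[B:5](OC)/[CH:2]=[CH:7]\[Cl:6]`. The step drawn here, read from left to right, is a haloboration of an alkyne, boron and the halogen adding to one side over four centres. Acetylene, the alkyne here, has only hydrogen on its two ends, so C2 and C7 are alike as drawn, and the labels alone tell which carbon takes which atom. The partner is a three-coordinate boron compound whose oxygens stand right next to B5, each oxygen carrying a methyl group. The C2-B5 bond forms, the C7-Cl6 bond forms, and the B5-Cl6 bond breaks: Cl6 passes from B5 to C7. The C2-C7 triple bond drops to a double bond. In the product `CO[B:5](OC)/[CH:2]=[CH:7]\[Cl:6]`, B5 has three bonds, two to oxygen and one to C2, and B5 and Cl6 stand on the same side of that double bond. A solvent model enters by single points alone, on the geometries optimised in the gas phase; barriers are told in electronic energy, at B3LYP-D3(BJ)/def2-SVP; barriers are heights above the separated molecules. This step's barrier stands at 29.0 kcal/mol in the gas phase and at 28.4 kcal/mol in a conductor-like polarizable continuum model of toluene; the shift with the change of medium is -0.6 kcal/mol. Among the steps counted for the class, 87 in all, a median shift of -1.9 kcal/mol is found, and a span of -3.0 kcal/mol to -0.9 kcal/mol for eight of ten; this step, itself counted, lies above that span. As for a further step of this class, take 1.9 kcal/mol off the value in the gas phase, and the result estimates that step's barrier in the conductor-like model of toluene, the margin being 1.1 kcal/mol, the span's greatest distance from the median; that margin is on the change of medium alone; at 1.1 kcal/mol the margin is over half of the median's 1.9 kcal/mol: the rule says which way the barrier shifts rather than how far. On the present step 29.0 kcal/mol less 1.9 kcal/mol comes out at 27.1 kcal/mol; the calculation in the conductor-like model of toluene gives 28.4 kcal/mol; the gap, 1.3 kcal/mol, lies outside the margin; without the 1.9 kcal/mol of the rule the gap is 0.6 kcal/mol, the smaller of the two: here the 1.9 kcal/mol takes the estimate further off.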